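`N/N=[CH:5]/[C:4](=[C:9]=[O:1])[NH2:2]`

C5-C9 has to form and C4-C5 has to break in `N/N=[CH:5]/[C:4](=[C:9]=[O:1])[NH2:2]>>N/N=[CH:5]/[C:9](=[O:1])[C-:4]=[NH2+:2]`. Its class: steps of two public data sets, computed anew, in which bonds between the same elements form, break and change their order in the same pattern. Start with the reactant, `N/N=[CH:5]/[C:4]([NH2:2])=[C:9]=[O:1]`. It is a ketene: C9 stands in the middle of the cumulated unit, double-bonded to C4 on one side and to O1 on the other, and it carries no hydrogen. C4 is the substituted end of that unit and carries two groups. One is an amino group through N2, with two hydrogens on that nitrogen. The other is a hydrazone arm attached through C5: C5 bears one hydrogen and a double bond to an unlabelled nitrogen, and that nitrogen carries a terminal amino group, also unlabelled. The molecule is neutral and has no ring as drawn. The whole arm changes carbon: C4-C5 breaks and C5-C9 forms, while C5 keeps its hydrogen and its double bond to nitrogen. N2 stays on C4. C4-N2 rises to a double bond and C4-C9 drops to a single bond. C9-O1 is drawn double on both sides. No hydrogen changes place: each labelled atom has the same hydrogens in both structures. At the saddle point three of the five labelled atoms form a ring, and a bond that changes lies outside it. New in the product, `N/N=[CH:5]/[C:9](=[O:1])[C-:4]=[NH2+:2]`, is a carbonyl carbon C9 bonded to C5 as well as to O1 and C4. C4 now bears a formal negative charge and has N2 and C9 as its two neighbours, and N2 bears a formal positive charge. The two drawn charges cancel. Electronic energies in the gas phase, barriers from the minimum at the reactant end of the path; both levels on geometries from B3LYP-D3(BJ)/def2-SVP. At B3LYP/def2-SVP this step's barrier is 44.2 kcal/mol, at B3LYP-D3(BJ)/def2-SVP 44.6 kcal/mol: a move by +0.4 kcal/mol. Its class, 116 steps computed alike, has a median of -0.1 kcal/mol for that change, with eight of ten from -0.6 kcal/mol to +0.3 kcal/mol: this step lies over the upper end of that span. Between B3LYP/def2-SVP and B3LYP-D3(BJ)/def2-SVP the class's median move is small, -0.1 kcal/mol: on a next step of this class computed alike it is the allowance that counts: 0.5 kcal/mol around the barrier at B3LYP/def2-SVP with the median added, as in eight of ten or more of these steps. For this step too the sum came within the allowance: 44.1 kcal/mol, 0.5 kcal/mol from its barrier at B3LYP-D3(BJ)/def2-SVP; that allowance is the span's longer side: a step can lie beyond the nearer end of the span and within the allowance; taken as it is, the barrier at B3LYP/def2-SVP misses that at B3LYP-D3(BJ)/def2-SVP by 0.4 kcal/mol; this step is one of the 116 steps counted.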